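What exactly do we mean by the barrier of this step, and how high is it?

Start with the structures: `CC(=O)c1ccc([C@@H:3]2[CH:5]=[CH:9][CH2:6][S@@:8](=O)[O:7]2)cc1>>CC(=O)c1ccc(/[CH:3]=[CH:5]\[CH:9]=[CH2:6])cc1.O=[S:8]=[O:7]`. C3 carries the aryl ring with its para acetyl group and is bonded to O7. C6 is a methylene carbon bonded to S8, and S8 carries a second oxygen outside the ring. The ring holds six atoms: C3, C5, C9, C6, S8 and O7, with a double bond between C5 and C9. On the right, the C6-S8 bond and the C3-O7 bond break in the same step. C5-C3 and C6-C9 each rise to a double bond, C9-C5 drops to a single bond, and O7-S8 rises to a double bond.

The step drawn here, read from left to right, is a retro-hetero-Diels-Alder loss of sulfur dioxide from a sultine to a diene.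

The forecaster reasoned that the six-membered ring should be fragile toward this loss of sulfur dioxide. It expected the carbon-oxygen bond to be the weaker of the two bonds that break. It expected C3 to develop cationic character with help from the aryl ring, and the acetyl group should temper that help slightly. For the overall balance, one would expect the two sigma bonds lost and the pi bonds gained to roughly cancel. The forecaster reasoned that the diene would gain conjugation with the aryl ring, but the cis arrangement should twist it somewhat.

Now for the energies. What follows is electronic energy at ωB97M-V/def2-TZVP on geometries from B3LYP-D3(BJ)/def2-SVP in the gas phase wherever nothing else is named, with each barrier counted from the reactant at its lowest located minimum. The transition state computed for this step is the endo one.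

The calculation sets the saddle point at a barrier of 26.0 kcal/mol in electronic energy above the reactant at its lowest located minimum at ωB97M-V/def2-TZVP//B3LYP-D3(BJ)/def2-SVP in the gas phase. On the height of this climb, the blind forecast of 28.0 kcal/mol for the barrier in electronic energy above the reactant at its lowest located minimum at ωB97M-V/def2-TZVP//B3LYP-D3(BJ)/def2-SVP in the gas phase was 2.0 kcal/mol too high, which counts as a hit.

From where is it counted? The minimum at the reactant end of the path is a starting point of its own, and from there the climb comes to a barrier of 26.0 kcal/mol in electronic energy above the minimum at the reactant end of the path at ωB97M-V/def2-TZVP//B3LYP-D3(BJ)/def2-SVP in the gas phase.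

How does the number vary with the method on these same geometries? The barrier in electronic energy above the reactant at its lowest located minimum in the gas phase, always with the saddle point and the minima on both sides as optimised at B3LYP-D3(BJ)/def2-SVP, comes to 20.2 kcal/mol at B3LYP-D3(BJ)/def2-SVP, 21.4 kcal/mol at PBE0-D3(BJ)/def2-TZVP, 25.8 kcal/mol at ωB97X-D/6-311+G(d,p), 28.7 kcal/mol at ωB97X-D/def2-SVP and 26.0 kcal/mol at ωB97M-V/def2-TZVP.

Each of these can also be stated as a shift. Set against B3LYP-D3(BJ)/def2-SVP, PBE0-D3(BJ)/def2-TZVP//B3LYP-D3(BJ)/def2-SVP raises the barrier, counted from the reactant at its lowest located minimum, by 1.3 kcal/mol, both in electronic energy in the gas phase. Next, set against B3LYP-D3(BJ)/def2-SVP, ωB97X-D/6-311+G(d,p)//B3LYP-D3(BJ)/def2-SVP raises the barrier, counted from the reactant at its lowest located minimum, by 5.7 kcal/mol, both in electronic energy in the gas phase. And set against B3LYP-D3(BJ)/def2-SVP, ωB97X-D/def2-SVP//B3LYP-D3(BJ)/def2-SVP raises the barrier, counted from the reactant at its lowest located minimum, by 8.6 kcal/mol, both in electronic energy in the gas phase.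

The medium comes last. Going from the gas phase to a conductor-like polarizable continuum model of acetonitrile at B3LYP-D3(BJ)/def2-SVP, in electronic energy, moves the barrier, counted from the reactant at its lowest located minimum, by 0.3 kcal/mol, which counts as about the same, and going from the gas phase to the SMD (solvation model based on density) continuum model of acetonitrile at B3LYP-D3(BJ)/def2-SVP, in electronic energy, moves the barrier, counted from the reactant at its lowest located minimum, by 0.5 kcal/mol, which counts as about the same. Then going from the gas phase to a conductor-like polarizable continuum model of toluene at B3LYP-D3(BJ)/def2-SVP, in electronic energy, moves the barrier, counted from the reactant at its lowest located minimum, by 0.2 kcal/mol, which counts as about the same, and going from the gas phase to the SMD (solvation model based on density) continuum model of toluene at B3LYP-D3(BJ)/def2-SVP, in electronic energy, moves the barrier, counted from the reactant at its lowest located minimum, by 0.3 kcal/mol, which counts as about the same.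

Where does the step lead? The path ends at a reaction energy of 6.6 kcal/mol in electronic energy between the minima at the two ends of the path at ωB97M-V/def2-TZVP//B3LYP-D3(BJ)/def2-SVP in the gas phase. Beside it stands a reaction energy of 7.8 kcal/mol in electronic energy between the minima at the two ends of the path at B3LYP-D3(BJ)/def2-SVP in the gas phase. The calculation also has a reaction energy of 8.4 kcal/mol in electronic energy between the separate, relaxed molecules of the two sides at ωB97M-V/def2-TZVP//B3LYP-D3(BJ)/def2-SVP in the gas phase. The blind forecast of 2.0 kcal/mol for the reaction energy in electronic energy between the separate, relaxed molecules of the two sides at ωB97M-V/def2-TZVP//B3LYP-D3(BJ)/def2-SVP in the gas phase was 6.4 kcal/mol too low.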